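`CO[C:7]([O:9][C@H:2](OC(F)(F)F)[CH:8]=[CH2:6])=[CH2:5]`

How high is the barrier of this shift with a trifluoromethoxy group on C2, and what becomes of it with a 2-pyridyl group there?

Start with the drawings. The trifluoromethoxy member is `CO[C:7]([O:9][C@H:2](OC(F)(F)F)[CH:8]=[CH2:6])=[CH2:5]>>CO[C:7](=[O:9])[CH2:5][CH2:6]/[CH:8]=[CH:2]/OC(F)(F)F`, and the 2-pyridyl member is `CO[C:7]([O:9][C@@H:2](c1ccccn1)[CH:8]=[CH2:6])=[CH2:5]>>CO[C:7](=[O:9])[CH2:5][CH2:6]/[CH:8]=[CH:2]/c1ccccn1`. In both, C2 is bonded to O9 and to C8, and it carries the varied group. That group sits directly on a reacting atom: O9-C2 breaks, while C5-C6 forms between the two methylene ends. The drawings also have C7-O9 and C2-C8 rising to double bonds, with C5-C7 and C8-C6 dropping to single bonds. The trifluoromethoxy group is joined to C2 through its oxygen, which gives C2 two oxygens in that member. The 2-pyridyl group is joined through a ring carbon next to the ring nitrogen.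

The forecaster reasoned that C2 would take on partial positive and radical-like character as O9-C2 stretches. It expected the 2-pyridyl ring to delocalize that character and to conjugate with the growing double bond between C2 and C8. It reasoned that the two oxygens on C2 would stabilize the trifluoromethoxy reactant. It argued that the trifluoromethyl group would drain the oxygen lone pairs and destabilize positive charge on C2. The forecaster expected the 2-pyridyl member to reach its transition state more easily.

The setting, unless another is named: electronic energy, ωB97M-V/def2-TZVP//B3LYP-D3(BJ)/def2-SVP, the gas phase, with a barrier measured from the reactant at its lowest located minimum. The members are compared by their boat transition states, and the chair ones are left out. On the direction, the blind forecast that the 2-pyridyl member would have the lower barrier holds: the barrier in electronic energy above the reactant at its lowest located minimum at ωB97M-V/def2-TZVP//B3LYP-D3(BJ)/def2-SVP in the gas phase for the 2-pyridyl member, 24.7 kcal/mol, is lower than that for the trifluoromethoxy member, 28.3 kcal/mol. The blind forecast of 3.0 kcal/mol for the gap by which the 2-pyridyl member would lie below the other, both barriers taken in electronic energy above the reactant at its lowest located minimum at ωB97M-V/def2-TZVP//B3LYP-D3(BJ)/def2-SVP in the gas phase, came out 0.6 kcal/mol too small, which counts as a hit. In the calculation, the barrier in electronic energy above the reactant at its lowest located minimum at ωB97M-V/def2-TZVP//B3LYP-D3(BJ)/def2-SVP in the gas phase of the trifluoromethoxy member lies 3.6 kcal/mol above that of the 2-pyridyl member.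

Now the two transition states. Charges are IAO charges and bond orders are Wiberg bond orders in the IAO basis, at B3LYP-D3(BJ)/def2-SVP. The group stands on C2, and the bond to look at now is O9-C2. The share of its change in bond order that O9-C2 has made at the transition state of the 2-pyridyl member, 48%, is smaller than that at the transition state of the trifluoromethoxy member, 54%. At the other end of the ring, the share of its change in bond order that C5-C6 has made at the transition state of the 2-pyridyl member, 16%, is smaller than that at the transition state of the trifluoromethoxy member, 23%. Within each member, at the transition state of the 2-pyridyl member, O9-C2 is further along than C5-C6, and O9-C2 is further along than C5-C6 at the transition state of the trifluoromethoxy member. On the position along the path, the transition state is early in both members.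

On C2 itself, the charge on C2 at the transition state of the trifluoromethoxy member, 0.19 e, is more positive than that at the transition state of the 2-pyridyl member, 0.02 e. For the remaining atoms, the two members are about the same in the charge on C5, the charge on O9 and the charge on C6, all at the transition state.

Where does each step end? Here the reaction energy in electronic energy between the reactant and the product, each at its lowest located minimum at ωB97M-V/def2-TZVP//B3LYP-D3(BJ)/def2-SVP in the gas phase for the trifluoromethoxy member, -33.0 kcal/mol, is higher than that for the 2-pyridyl member, -38.5 kcal/mol.

A last look, at the level of the geometries: the barrier in electronic energy above the reactant at its lowest located minimum at B3LYP-D3(BJ)/def2-SVP in the gas phase for the 2-pyridyl member, 17.4 kcal/mol, is lower than that for the trifluoromethoxy member, 22.1 kcal/mol.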